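In `CC[C:2](=[O:7])/[C:3](C1CC1)=[C:4](/C)[O:8][C:1](C)=O>>CC/[C:2]([O:7][C:1](C)=O)=[C:3](\C1CC1)[C:4](C)=[O:8]`, the bond to be made is O7-C1 and the bond to be broken is O8-C1. The step drawn here, read from left to right, is a 1,5-shift of an acyl group between the two oxygens of an enol ester of a 1,3-dicarbonyl compound. The reactant, `CC[C:2](=[O:7])/[C:3](=[C:4](/C)[O:8][C:1](C)=O)C1CC1`, is built on a three-carbon chain, C2, C3 and C4, with an oxygen at each end. C2 is a ketone carbon: it carries an ethyl group and is doubly bonded to O7. C3 is joined to C2 by a single bond, carries a cyclopropyl group and is doubly bonded to C4. C4 carries a methyl group and O8, and O8 in turn is bonded to C1, the carbonyl carbon of an acetyl group. C1 also carries a methyl group and a carbonyl oxygen of its own, and neither of these bonds changes. As drawn, O8 stands cis to C2 across the double bond between C3 and C4, and the methyl group on C4 stands cis to the cyclopropyl group. The acetyl group passes from O8 to O7 through the new bond at C1. Four further bonds change along the chain: O7-C2 drops to a single bond, C2-C3 rises to a double bond, C3-C4 drops to a single bond, and C4-O8 rises to a double bond. The ethyl, cyclopropyl and methyl groups keep their places on C2, C3 and C4. In the product, `CC/[C:2]([O:7][C:1](C)=O)=[C:3](/[C:4](C)=[O:8])C1CC1`, O7 bears the acetyl group, C4 is a ketone carbon, and O7 stands cis to C4 across the new double bond between C2 and C3. Barriers from the reactant at its lowest located minimum, in electronic energy, in the gas phase, on geometries optimised at B3LYP-D3(BJ)/def2-SVP. 0.0 kcal/mol: by so much this step's barrier moves from B3LYP/def2-SVP, 12.4 kcal/mol, to B3LYP-D3(BJ)/def2-SVP, 12.4 kcal/mol. Its class, 160 steps computed alike, has a median of -0.1 kcal/mol for that change, with eight of ten from -1.7 kcal/mol to +0.3 kcal/mol: this step lies inside that span. A small median move, -0.1 kcal/mol: on a next step of this class computed alike allow for 1.6 kcal/mol around the barrier at B3LYP/def2-SVP with the median added: so near the sum came to the barrier at B3LYP-D3(BJ)/def2-SVP in eight of ten or more of these steps. Held against this step: the sum, 12.3 kcal/mol, lies 0.1 kcal/mol from the barrier at B3LYP-D3(BJ)/def2-SVP, 12.4 kcal/mol: inside the allowance.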